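The bonds to be made and broken can be read from the drawn step `CC(C)(C)[C:2]#[N+:5][CH-:9]/[CH:8]=[C:1](/C)[CH3:6]>>CC(C)(C)/[CH:2]=[N:5]/[CH:9]=[CH:8]\[C:1](C)=[CH2:6]`: H6-C2 forms and H6-C6 breaks. As drawn, from left to right, this step is a [1,6] shift of hydrogen from a methyl group, cis to the dipole on the far carbon of the vinyl group, to the nitrile carbon of a C-vinyl nitrile ylide, giving a 2-azatriene. The migrating hydrogen starts on C6, a methyl carbon attached to C1, and ends on C2, the carbon bearing the tert-butyl group. C1 also carries a second methyl group. Between the two end carbons runs the chain C1, C8, C9, N5. The drawn reactant has a formal positive charge on N5 and a formal negative charge on C9, whereas the drawn product has no formal charges. In the drawing, C6-C1 rises to a double bond, C8-C9 rises to a double bond, C1-C8 drops to a single bond, and C2-N5 drops from a triple to a double bond.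

Several questions follow from this drawing. How long are the two bonds to H6 at the transition state, and how far has each one changed? What happens along the chain? What charge does H6 carry across, and how does the receiving carbon respond? How high is the barrier, and where does the step end?

The reactant contains an H6-C6 distance of 1.11 Å at the reactant end of the path, and the product contains an H6-C2 distance of 1.11 Å at the product end of the path. The optimised saddle point, which has a single imaginary frequency of 1115i cm-1, places H6-C2 at 1.42 Å and H6-C6 at 1.31 Å at the transition state. The bond orders are of Wiberg's kind, in the IAO basis and the charges are IAO charges, at B3LYP-D3(BJ)/def2-SVP. In these terms, H6-C2 stands at 43% of its change in bond order at the transition state, and H6-C6 stands at 44% of its change in bond order. H6-C6 and H6-C2 are about equally far along at the transition state, with a synchronicity of 0.99 at the transition state. On average the two forming and breaking bonds stand at 43% of their change in bond order at the transition state; this is a central transition state.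

The chain takes part in the same saddle point. Its carbon framework shows a C6-C1 bond order of 1.25 at the transition state and a C1-C8 bond order of 1.51. Nearer the nitrogen, the structure has a C8-C9 bond order of 1.31 and a C9-N5 bond order of 1.41. Is the passage from reactant to product a single event? Along the path the bonds change in one stage.

Turning to the charges, the calculation describes H6 with a charge of 0.13 e at the reactant end of the path and H6 with a charge of 0.12 e at the transition state. The receiving carbon appears as C2 with a charge of -0.06 e at the reactant end of the path and as C2 with a charge of 0.02 e at the transition state.

The remaining questions concern energy. What follows is electronic energy at M06-2X/def2-TZVP on geometries from B3LYP-D3(BJ)/def2-SVP in the gas phase, with each barrier counted from the minimum at the reactant end of the path, wherever nothing else is named. The calculation gives a barrier of 14.4 kcal/mol above the minimum at the reactant end of the path, in electronic energy at M06-2X/def2-TZVP//B3LYP-D3(BJ)/def2-SVP in the gas phase. The step closes with a reaction energy of -22.0 kcal/mol between the minima at the two ends of the path, in electronic energy at M06-2X/def2-TZVP//B3LYP-D3(BJ)/def2-SVP in the gas phase.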